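`ClC[C:1](CCl)=[O+:5][O-:8].C1COC(C[OH:3])O1`

Draw the two partners side by side before anything else. On the left is a carbonyl oxide: C1 carries two chloromethyl groups and a double bond to O5. O5 carries a formal plus charge and is bonded to the terminal O8, which carries a formal minus charge. So each chloromethyl group puts a chlorine on the carbon next to C1. The other partner is a primary alcohol. O3 bears H3 and sits on a methylene group, and that methylene is joined to a ring carbon lying between two ring oxygens. The ring has five members: three carbons and two oxygens. It stays as drawn on both sides of the arrow.

Written out with the labels, the step is `ClC[C:1](CCl)=[O+:5][O-:8].C1COC(C[OH:3])O1>>ClC[C:1](CCl)([O:5][OH:8])[O:3]CC1OCCO1`. The step drawn here, read from left to right, is an addition of the O-H bond of a single water or alcohol molecule across a carbonyl oxide, computed in the gas phase.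

Reading across the arrow, two bonds form and one breaks: C1-O3 forms, O8-H3 forms and O3-H3 breaks. C1-O5 drops to a single bond. On the right O5 and O8 carry no formal charge, and C1 holds four single bonds: to the two chloromethyl groups, to O5 and to O3. So H3 moves from O3 to O8 and O3 ends up on C1. What stays open from the drawing is the height of the climb, the place of the transition state and the way these bonds move relative to one another.

Here the level is B3LYP-D3(BJ)/def2-SVP in the gas phase, energies are told in electronic energy and a barrier is measured from the complex of the two partners, save where something else is named. By bond order is meant the Wiberg bond order in the IAO basis.

Now follow the atoms from the reactant end. Watch H3 between O3 and O8, and the gap from O3 to C1. The point at 3% of the stretch of the path in which the bonds change has an electronic energy at B3LYP-D3(BJ)/def2-SVP in the gas phase of 5.7 kcal/mol above the complex of the two partners, with 2.30 Å for C1-O3 (bond order 0.12), 1.73 Å for O8-H3 (0.14), 1.00 Å for O3-H3 (0.74).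

How high is the climb? The calculation gives an 8.0 kcal/mol barrier above the complex of the two partners, in electronic energy at B3LYP-D3(BJ)/def2-SVP in the gas phase. Beside that stands an 8.0 kcal/mol barrier above the complex of the two partners, in electronic energy at ωB97M-V/def2-TZVP//B3LYP-D3(BJ)/def2-SVP in the gas phase.

Where on the way does the transition state lie, and how far have the bonds moved there? The three forming and breaking bonds have made 27% of their change in bond order at the transition state, on average: by that measure (under 40% early, over 60% late) it is early; where it lies on the way, in per cent of the stretch, is another measure. By that other measure, 33% of the stretch of the path in which the bonds change lies before the transition state.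

Do O8-H3 and O3-H3 move one after the other, or do they go as a pair? Along the path O8-H3 and O3-H3 change together. O8-H3 and O3-H3 are about equally far along at the transition state. Along the path the bonds change in one stage.

Where on the stretch does each of the three bonds reach the middle of its change? C1-O3 reaches half of its change at 43% of the stretch of the path in which the bonds change, O8-H3 reaches half of its change at 41% of that stretch, and O3-H3 reaches half of its change at 42% of that stretch.

Turn again to H3 and to the gap between C1 and O3. The point at 76% of the stretch of the path in which the bonds change has an electronic energy at B3LYP-D3(BJ)/def2-SVP in the gas phase of 15.4 kcal/mol below the complex of the two partners, with 1.61 Å for C1-O3 (bond order 0.80), 0.99 Å for O8-H3 (0.75), 1.66 Å for O3-H3 (0.12). The point at 76% of that stretch is not the path's end: its energy stands 13.9 kcal/mol above the minimum at the product end of the path. The step has a reaction energy that comes to -29.3 kcal/mol between the minima at the two ends of the path, in electronic energy at B3LYP-D3(BJ)/def2-SVP in the gas phase.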